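In the step `c1cc(C[C:9](Cc2ccoc2)=[O+:4][O-:2])co1>>c1cc(C[C:9]2(Cc3ccoc3)[O:2][O:4]2)co1`, which bonds have to be made and broken, and what are the molecules on the two sides? The new bond is C9-O2, no bond is lost outright, and C9-O4 drops to a single bond. As drawn, from left to right, this step is a closure of a carbonyl oxide to a dioxirane. The reactant is a neutral molecule drawn with two formal charges, plus on O4 and minus on O2. O4 is the central atom of a chain running from C9 to O2, double-bonded to C9, and O2 is the terminal atom with one bond. The new bond joins that terminal atom to C9. In arrow terms, a lone pair on O2 goes to C9, and the second electron pair between C9 and O4 goes onto O4, which cancels its positive charge. The three atoms C9, O2 and O4 then form a three-membered ring, and the product is a neutral molecule with no formal charges, each oxygen of the ring bearing two single bonds. C9 carries two identical groups, each a methylene link to the beta carbon of a furan ring. With those two groups alike, C9 is no stereocentre in the product, where it has four single bonds. Reactant and product are isomers, with one molecule on each side. Both reaction energies are taken between the reactant and the product, each at its lowest located minimum, the reactant side's energy being taken off the product side's; throughout this class one molecule becomes another; everything here is at B3LYP-D3(BJ)/def2-SVP in the gas phase, the geometries and harmonic frequencies too. In electronic energy the reaction energy is -19.2 kcal/mol, with zero-point energy -18.9 kcal/mol: this step's correction comes to +0.3 kcal/mol. Zero-point energy is what vibrations hold even at absolute zero, and the correction is its change from the reactant side to the product side; no molecule is gained or lost here, so the correction reflects stiffer or softer vibrations, not more or fewer of them. Class aside, over 17,607 computed steps in which one molecule becomes another, none larger than 26 non-hydrogen atoms, the median correction is 0.0 kcal/mol, four in five from -0.9 kcal/mol to +1.9 kcal/mol; a step of an unknown class can go by the rule by the count of molecules: its electronic reaction energy alone, with a margin of 1.9 kcal/mol. Within the class, over 32 counted steps, the correction has its median at +0.6 kcal/mol; +0.3 kcal/mol to +0.8 kcal/mol holds four of five; the step told here stands at the lower end of that range. The class's rule gives a further step's reaction energy with zero-point energy as its electronic reaction energy plus 0.6 kcal/mol, and its margin is 0.3 kcal/mol, that range's farthest reach from its median, which covers at least four in five of the counted steps; both margins are on the correction between the two kinds of energy, neither on the level's own error. This step by the count of molecules: -19.2 kcal/mol unchanged, against -18.9 kcal/mol from the calculation, a gap of 0.3 kcal/mol, inside the count's margin of 1.9 kcal/mol. By the class's rule the estimate is -19.2 kcal/mol plus 0.6 kcal/mol, or -18.6 kcal/mol: a gap of 0.3 kcal/mol to the computed -18.9 kcal/mol, inside that rule's margin of 0.3 kcal/mol; of the two rules neither lands nearer.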